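`C[C:1](=[CH2:8])[C:4](O)=[CH2:6]`

Student: When this diene closes to the cyclobutene, where along the way does the new carbon-carbon bond really appear, and how high is the climb?

Tutor: Start with the ring of four atoms in which everything happens: C8, C1, C4 and C6. In the reactant `C[C:1](=[CH2:8])[C:4](O)=[CH2:6]` these four carbons make an open chain. C8 is a methylene end joined to C1 by a double bond, and C1 also carries the methyl group. C1 is joined to C4 by a single bond, and C4 carries the hydroxyl group. C4 is joined by a double bond to C6, the other methylene end. In the product `C[C:1]1=[C:4](O)[CH2:6][CH2:8]1` the chain has become a ring of four carbons.

Now read off which bonds must change. C6-C8 forms, and that is the only new bond. C4-C6 drops to a single bond. C1-C8 drops to a single bond. C4-C1 rises to a double bond. The methyl and hydroxyl groups stay where they are, each on its own carbon.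

That leaves three things open. How long is C6-C8, and what is its bond order, near the top of the path? Where does the transition state lie? And how high is the barrier?

Two conventions come ahead of any number. On energies, what follows is electronic energy at B3LYP-D3(BJ)/def2-SVP in the gas phase wherever nothing else is named, with each barrier counted from the minimum at the reactant end of the path. On bonding, the bond orders are of Wiberg's kind, in the IAO basis and the charges are IAO charges.

Let us walk from the reactant end toward the product end and keep our eyes on the two methylene carbons, C6 and C8, and the gap between them. Close to the top of the profile the calculation finds that at 52% of the stretch of the path in which the bonds change the electronic energy at B3LYP-D3(BJ)/def2-SVP in the gas phase is 41.9 kcal/mol above the minimum at the reactant end of the path, with C6-C8 at 2.21 Å (bond order 0.53).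

Where is the saddle point itself? Along the computed path the transition state comes at 57% of the stretch of the path in which the bonds change. As for how to classify that position, judged by how far the bond changes have come, the transition state is central.

Does the molecule pause anywhere on the way, in an intermediate? In the calculation the path has a single stage.

Next, go past the top and look again at the same pair of atoms, now close to the product end, where the four carbons are about to be a closed ring. There, at 98% of the stretch of the path in which the bonds change the electronic energy at B3LYP-D3(BJ)/def2-SVP in the gas phase is 22.2 kcal/mol above the minimum at the reactant end of the path, with C6-C8 at 1.79 Å (bond order 0.93).

Finally, your question about the height of the climb. The path's own profile yields a barrier in electronic energy above the minimum at the reactant end of the path at B3LYP-D3(BJ)/def2-SVP in the gas phase that comes to 42.4 kcal/mol. Beside it, on the same geometries, stands a barrier in electronic energy above the minimum at the reactant end of the path at ωB97M-V/def2-TZVP//B3LYP-D3(BJ)/def2-SVP in the gas phase that comes to 43.3 kcal/mol.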